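`c1cc(/[N:4]=[CH:3]/[CH:9]=[N+:1]=[N-:6])co1`

As drawn, a furan ring sits on the imine nitrogen N4, and the diazo group sits on C9, the neighbour of the imine carbon C3: `c1cc(/[N:4]=[CH:3]/[CH:9]=[N+:1]=[N-:6])co1>>c1cc(-[n:4]2[n:6][n:1][cH:9][cH:3]2)co1`.

As drawn, from left to right, this step is a ring closure of an alpha-diazoimine to a 1,2,3-triazole.

The reactant is an open chain hanging from the furan ring, which is joined to N4 through the ring carbon one atom removed from the ring oxygen. C3 and C9 each carry one hydrogen. The diazo group runs from C9 through N1 to the end atom N6, with a formal plus charge on N1 and a formal minus charge on N6, and N6 carries no hydrogen. The product is a triazole, a five-membered ring of three nitrogens and two carbons, with the furan ring as its substituent on nitrogen and with no formal charges. Its ring runs N4, N6, N1, C9, C3 and back to N4. The one new bond is N4-N6, which joins the imine nitrogen to the end atom of the diazo group and closes the ring. No link between two atoms is gone on the product side. In a drawing with alternating bonds, N4-C3 and C9-N1 drop to single bonds and C3-C9 rises to a double bond. N4 ends up bonded to three atoms: the furan carbon, C3 and N6.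

Reaction energies are differences between the minima at the two ends of the path; one set of geometries, optimised at B3LYP-D3(BJ)/def2-SVP, serves both levels; all energies are electronic energies in the gas phase.

The reaction energy of this step is -19.5 kcal/mol at M06-2X/def2-TZVP, -22.1 kcal/mol at ωB97M-V/def2-TZVP, a shift of -2.6 kcal/mol.

Within the class, over 38 counted steps, the median shift is -2.5 kcal/mol and eight of ten fall between -2.6 kcal/mol and -2.3 kcal/mol; this step, one of those counted, lies at the lower end of that span.

On a further step of the class, take 2.5 kcal/mol off the value at M06-2X/def2-TZVP, and the result estimates that step's reaction energy at ωB97M-V/def2-TZVP, allowing 0.2 kcal/mol (how far that span reaches from its median); such a margin covers the move from one level to the other and says nothing of the error left at the second.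

Applied to this step, the rule turns -19.5 kcal/mol into -22.0 kcal/mol (less 2.5 kcal/mol); the value computed at ωB97M-V/def2-TZVP is -22.1 kcal/mol, 0.1 kcal/mol away, inside the margin.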